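Read the groups at the reacting atoms straight off the drawing: `C[C:9](=O)[NH2:8].N[CH:4]=O>>C[C:9](=O)[C:4](N)=O.[NH3:8]`. What changes in this step is this: a carbon-carbon bond forms, a hydrogen-nitrogen bond forms, a carbon-hydrogen bond breaks and a carbon-nitrogen bond breaks; the class of this step holds steps that start from two molecules, taken from a public data set and computed anew, that share one pattern of such changes with it. Membership goes by the changing bonds and by which of them share an atom, not by what else the molecules bear; the largest member has 10 non-hydrogen atoms.

What are the two molecules? On the left stands acetamide. Its carbonyl carbon C9 bears a methyl group, a doubly bonded oxygen and an amino group, whose nitrogen is N8. Beside it stands formamide. Its carbonyl carbon C4 bears a doubly bonded oxygen, an amino group and the hydrogen H4. You are looking, then, at two carbonyl carbons, each with an amino nitrogen on it, but only one of those nitrogens reacts. Which one? N8, the nitrogen of acetamide, carries two hydrogens of its own, and these bear no labels. The amino group on C4 bears no label either.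

Now take the bonds one at a time. C9-N8 breaks in acetamide, and C4-H4 breaks in formamide. N8-H4 forms between the two molecules, and C9-C4 forms as well. How are the reacting atoms arranged at the saddle point? They form a ring of four atoms, in the order C9, C4, H4, N8. And what do you get? The new C9-C4 bond links the two carbonyl carbons in one molecule, with the methyl group on C9 and the amino group on C4. N8 now bears three hydrogens, and that molecule is ammonia.

One level throughout, B3LYP-D3(BJ)/def2-SVP, geometries and harmonic frequencies included; 298.15 K, ideal gases at 1 atm each; in this class two molecules meet at the saddle point; each barrier is taken from the separated molecules. Three terms lead from the electronic barrier to the free energy of activation: zero-point energy, thermal enthalpy, and minus the temperature times the entropy, each as a change. In electronic energy the barrier is 64.9 kcal/mol, in free energy 75.7 kcal/mol: this step's correction comes to +10.8 kcal/mol. At the saddle point the two partners travel and tumble as one body; the free motion that is lost shows in the entropy term, +13.1 kcal/mol by itself. Among 130 steps of this class the correction runs from +8.3 kcal/mol to +11.2 kcal/mol in four cases of five, with +9.7 kcal/mol as its median; the step told here lies inside that range. On a further step of the class add 9.7 kcal/mol to the electronic barrier and keep a margin of 1.5 kcal/mol: that held in at least four of five counted steps. Tried on this step: 64.9 kcal/mol and 9.7 kcal/mol add up to 74.6 kcal/mol; the calculation gives 75.7 kcal/mol: 1.1 kcal/mol off, inside the margin.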